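`[Pd+:3]([c:2]1c(nn(c1C1OC[C@H](N=1)c1ccc(C(C)(C)C)cc1)C)CC)(<-[OH:4][B-:1]1([c:6]2ccc(F)cc2)OCCO1)<-[P:5](C(C)(C)C)(C(C)(C)C)C`

Next to Pd3 sit the pyrazole ring through C2, a phosphine and the hydroxyl oxygen O4 of a boronate, in the step `[Pd+:3]([c:2]1c(nn(c1C1OC[C@H](N=1)c1ccc(C(C)(C)C)cc1)C)CC)(<-[OH:4][B-:1]1([c:6]2ccc(F)cc2)OCCO1)<-[P:5](C(C)(C)C)(C(C)(C)C)C>>[Pd:3](<-[OH:4][B:1]1OCCO1)([c:2]1c(n(nc1CC)C)C1OC[C@@H](c2ccc(C(C)(C)C)cc2)N=1)(<-[P:5](C(C)(C)C)(C)C(C)(C)C)[c:6]1ccc(F)cc1`. Coordinates and energies are those of OrbMol v2 (a neural network potential). The phosphine is di-tert-butylmethylphosphine, bound through P5. B1 carries O4, the fluorophenyl ring through C6 and the two ring oxygens of its ethylene-bridged ring, while the pyrazole also bears methyl, ethyl and a dihydrooxazole ring with a tert-butylphenyl group. C6 already touches Pd3 at the start, though the drawing shows no bond between the two. C6 leaves B1 for Pd3. What happens here is a transmetalation from boron to palladium.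

The forecaster began from a cationic palladium with an open site and took the ipso carbon to be leaning toward it already, so little preparation remained and the step had only to slide that carbon from boron to metal through a ring of Pd3, O4, B1 and C6. The tetrahedral, anionic boron made the fluoroaryl group a good nucleophile, the forecaster reasoned, and the electron-poor metal pulled on it, although the para fluorine weakened its donation a little. Against that, the forecaster weighed the strong hold of the phosphine on the site across the metal and the resistance of the tert-butyl groups and pyrazole substituents to tightening, and so looked for a moderate barrier rather than a negligible one. The saddle point was pictured as early to midway, with the new bond still well stretched and boron only partly flattened. The forecaster then counted on a clearly downhill step, for the charge separation vanished, a strong metal-aryl bond formed and boron regained oxygen donation in its ring, even though O4 was left a weak donor facing C2.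

What does the calculation give? Around Pd3, C6 faces P5 and O4 faces C2 in the transition structure. Before the step Pd3-C6 is 2.35 Å, at the transition state 2.14 Å, after the step 2.03 Å. The guess for the forming bond at the saddle point, 2.20 Å, turned out 0.06 Å too long. C6-B1 passes from 1.64 Å before the step to 2.00 Å at the saddle point. The guess for the breaking bond at the transition state, 1.90 Å, proved 0.10 Å too short. The potential approximates ωB97M-V/def2-TZVPD. Before the step Pd3-O4 is 2.13 Å, at the transition state 2.18 Å. B1-O4 passes from 1.56 Å through 1.46 Å at the saddle point to 1.39 Å. The sum of the three oxygen-boron-oxygen angles at B1 is 325° before the step, 342° at the saddle point and 360° after the step. The angle C6-Pd3-O4 is 69° before the step, 78° at the transition state and 86° after the step. Before the step Pd3-C2 is 1.97 Å, at the saddle point 1.98 Å, after the step 1.98 Å. Numbers mean gas-phase electronic energy, measured from the starting form. The step crosses a 9.4 kcal/mol barrier. A single starting conformer underlies the barrier. The forecast of 9.0 kcal/mol for the barrier turned out 0.4 kcal/mol too low. The end lies 1.4 kcal/mol below the start. The guess of -12.0 kcal/mol for the end minus the start turned out 10.6 kcal/mol too low. The end then faces 10.8 kcal/mol for the reverse step. No further arrangement of the groups round palladium was computed.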